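Start with what the drawing of `C/[C:9](=[N:8]\O)[C@H:6](N)[CH:7]=O` shows. C6 is a carbon with four different neighbours: a hydrogen, an amino group, the formyl carbon C7 and the oxime carbon C9. C9 also carries a methyl group and is double-bonded to N8, and N8 bears a hydroxyl group. In the product `C/[C:9]([N:8](O)[CH:7]=O)=[CH:6]\N` the formyl group sits on N8. To get there, C7-N8 forms and C6-C7 breaks. On paper C9-N8 drops to a single bond. The C6-C9 bond rises to a double bond. The reacting atoms C6, C7, N8 and C9 make a ring of four atoms at the transition state.

What would one expect from these structures alone? The forecaster reasoned that the lone pair on N8 would attack the formyl carbon while the old bond of that carbon was still in place. It thought that the formyl carbon would end up bridging its old and its new partner, and that the old bond would give way only once the bridge was developed. The forecaster pictured the electron pair left on C6 flowing into the new double bond, and it reasoned that the amino group would make this release easier. The making of the new bond was therefore expected to come before the breaking of the old one, in a motion that would feel like two stages over one saddle point. The forecaster judged that a bridged arrangement with a pyramidal formyl carbon should be costly, and that the nitrogen nucleophile and the amino group would soften the cost. It expected the transition state to be central, with the new bond partly made and the old one lengthened.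

Now the path itself. Two conventions are needed: what follows is electronic energy at B3LYP-D3(BJ)/def2-SVP in the gas phase wherever nothing else is named, with each barrier counted from the minimum at the reactant end of the path, and bond orders are Wiberg bond orders in the IAO basis.

The place to look is the formyl carbon, which has one partner on each side. On the way up to the top, 51% into the stretch of the path in which the bonds change, the electronic energy at B3LYP-D3(BJ)/def2-SVP in the gas phase stands at 48.6 kcal/mol above the minimum at the reactant end of the path; C7-N8 is 1.60 Å long (bond order 0.70), C6-C7 is 1.90 Å long (0.57). Where is the top? In the calculation, the transition state lies at 56% of the stretch of the path in which the bonds change. The climb to it comes out as a barrier in electronic energy above the minimum at the reactant end of the path at B3LYP-D3(BJ)/def2-SVP in the gas phase that comes to 50.0 kcal/mol. A single-point energy on the same geometries yields a barrier in electronic energy above the minimum at the reactant end of the path at ωB97M-V/def2-TZVP//B3LYP-D3(BJ)/def2-SVP in the gas phase that comes to 54.2 kcal/mol. On the height: the blind forecast of 38.0 kcal/mol for the barrier in electronic energy above the minimum at the reactant end of the path at B3LYP-D3(BJ)/def2-SVP in the gas phase was 12.0 kcal/mol too low.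

Past the top, look again at the two partners of C7 and at the energy. There, 74% into the stretch of the path in which the bonds change, the electronic energy at B3LYP-D3(BJ)/def2-SVP in the gas phase stands at 39.3 kcal/mol above the minimum at the reactant end of the path; C7-N8 is 1.45 Å long (bond order 0.99), C6-C7 is 2.35 Å long (0.13).

How far along does each bond reach its midpoint? For the new bond, C7-N8 is half changed at 46% of the stretch of the path in which the bonds change, and for the old one, C6-C7 is half changed at 54% of that stretch. The blind forecast that C7-N8 would change before C6-C7 along the path has the numbers leaning in its favour: they put C7-N8 ahead, though not by enough on every measure for a firm call. As for the profile of the path, the forecast that the path would run in two stages does not hold: the path has a single stage. Regarding the place of the saddle point, the forecast that the transition state would be central does not hold: judged by how far the bond changes have come, the transition state is late.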